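`C/[N:5]=[N+:1](\C)[N-:7]C.CC(=O)[C:4]#[CH:9]`

Which bonds do you have to make, and which do you have to break, among N5, N1, N7, C4 and C9 in `C/[N:5]=[N+:1](\C)[N-:7]C.CC(=O)[C:4]#[CH:9]>>CC(=O)[C:4]1=[CH:9][N:5](C)[N:1](C)[N:7]1C`? As drawn, from left to right, this step is a 1,3-dipolar cycloaddition of an azimine to an alkyne.

Look at the left side first. The azimine is an open chain of three nitrogens, N5, N1 and N7, and each of them carries one methyl group. N5 is double-bonded to N1, N1 bears the formal positive charge, and N7, singly bonded to N1, bears the formal negative charge. What is its partner? A four-carbon ketone: the triple bond C9-C4 ends in a hydrogen on C9, and C4 carries the acetyl group. Now the right side. Two bonds are new, N5-C9 and N7-C4, and they close a neutral ring of five atoms: C4, C9, N5, N1 and N7. Does any bond break outright? As drawn, none does. N5-N1 drops to a single bond, and C9-C4 is a double bond in the ring, where the left side has a triple bond. You find the acetyl group on C4, bonded to N7, and the hydrogen on C9, bonded to N5.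

Electronic energies in the gas phase are used throughout; one set of geometries, optimised at B3LYP-D3(BJ)/def2-SVP, serves both levels; a reaction energy is the difference between the separate, relaxed molecules of the two sides. For this step the calculation gives a reaction energy of -61.0 kcal/mol at B3LYP-D3(BJ)/def2-SVP and of -52.5 kcal/mol at B3LYP-D3(BJ)/def2-TZVP; the shift is +8.5 kcal/mol. In this class, with 413 steps counted, the shift has its median at +9.5 kcal/mol; +7.8 kcal/mol to +11.4 kcal/mol holds eight of ten; among those counted, this step lies inside that span. With a further step of this class in hand, add 9.5 kcal/mol to its reaction energy at B3LYP-D3(BJ)/def2-SVP to estimate the one at B3LYP-D3(BJ)/def2-TZVP, with a margin of 1.9 kcal/mol, that span's farthest reach from its median; the margin is on the shift between the two levels alone, not on how accurate either level is. On this step: -61.0 kcal/mol plus 9.5 kcal/mol gives -51.5 kcal/mol, against -52.5 kcal/mol at B3LYP-D3(BJ)/def2-TZVP, 1.0 kcal/mol away, inside the margin.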